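Read the groups around the reacting atoms off the drawing of the step: `C/[N:9]=[CH:4]/[CH:7]=[C:1](/c1c(F)c(F)c(F)c(F)c1F)[O:2][C:5](C)=O>>C[N:9](/[CH:4]=[CH:7]\[C:1](c1c(F)c(F)c(F)c(F)c1F)=[O:2])[C:5](C)=O`. As drawn, from left to right, this step is a 1,5-shift of an acyl group from oxygen to nitrogen. In the reactant, N9 carries a methyl group and is joined by a double bond to C4, a carbon with one hydrogen. C4 is singly bonded to C7, which also has one hydrogen, and C7 is joined by a double bond to C1. C1 has no hydrogen: it carries O2 and the pentafluorophenyl ring, a six-membered carbon ring with fluorine on all five free positions. O2 links C1 to C5, the carbonyl carbon of an acetyl group, so the reactant is an enol acetate at one end and an imine at the other. On the C7-C1 double bond as drawn, O2 and C4 stand on the same side. The chain O2, C1, C7, C4, N9 has five atoms, and from C1 to N9 its bonds run double, single, double. The O2-C5 bond breaks and the N9-C5 bond forms, while C5 keeps its methyl group and its carbonyl oxygen. Along the chain, C4-C7 rises to a double bond, C1-O2 rises to a double bond, N9-C4 drops to a single bond and C7-C1 drops to a single bond. In the product, N9 bears the methyl group, the acetyl group and C4; C1 is the carbonyl carbon of a ketone that carries the pentafluorophenyl ring; and the new C4-C7 double bond has N9 and C1 on the same side as drawn. Gas phase, electronic energies, barriers from the reactant at its lowest located minimum; the geometries come from B3LYP-D3(BJ)/def2-SVP. From B3LYP/def2-SVP to B3LYP-D3(BJ)/def2-SVP this step's barrier goes from 12.4 kcal/mol to 10.9 kcal/mol: by -1.5 kcal/mol. That move has a median of -2.5 kcal/mol in its class (96 steps computed alike) and runs from -4.8 kcal/mol to -0.6 kcal/mol in eight of ten: this step lies inside that span. Add the class's median to a barrier at B3LYP/def2-SVP: in eight of ten or more of these steps the sum lay within 2.3 kcal/mol of the barrier at B3LYP-D3(BJ)/def2-SVP; on a next step of the class allow for as much. For this step too the sum came within the allowance: 9.9 kcal/mol, 1.0 kcal/mol from its barrier at B3LYP-D3(BJ)/def2-SVP; with nothing added the two barriers lie 1.5 kcal/mol apart; this step is itself among the 96 steps counted.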